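I have one drawing in front of me: `[CH2:2]=[N+:1]=[N-:3].C[C:6]#[C:4]CC#N>>C[C:6]1=[C:4](CC#N)[CH2:2][N:1]=[N:3]1`. The forecaster would look at C2 before anything else, the carbon end of the diazo unit.

As drawn, from left to right, this step is a 1,3-dipolar cycloaddition of a diazo compound to an alkyne. Partner A is `[CH2:2]=[N+:1]=[N-:3]`, which bears N1, C2 and N3, and partner B is `C[C:6]#[C:4]CC#N`, which bears C4 and C6.

I read the drawing. C2 carries two hydrogens and is joined to N1. N1 is joined to N3. C4 carries the cyanomethyl group. C6 carries the methyl group. C2-C4 forms and N3-C6 forms. C2-N1 drops to a single bond, and C4-C6 drops to a double bond. The product ring has five members.

Now the forecast, step by step. The forecaster reasoned that C2 would be the more nucleophilic end of the dipole, with the larger orbital coefficient. It reasoned that C4 would be the somewhat more electrophilic alkyne carbon because the cyano group would pull electron density through the methylene spacer, but that is probably mistaken, since such a pull usually makes the far carbon, C6, the more electrophilic one. On the forecaster's premise, one would then expect C2-C4 to run ahead of N3-C6, with the C2-C4 distance the shorter of the two at the transition state.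

Next, the height of the barrier. The forecaster judged that the methyl group and the cyanomethyl group would pull in opposite directions, and that neither effect would be large. It expected an ordinary barrier for this dipole on an unactivated internal alkyne.

Last, the look of the transition state. The forecaster argued that the step should release a great deal of energy because two pi bonds would be traded for two sigma bonds. It concluded that the transition state should be early, with both forming bonds still long.

Now the calculation. Here the level is ωB97M-V/def2-TZVP//B3LYP-D3(BJ)/def2-SVP in the gas phase, energies are told in electronic energy and a barrier is measured from the separated molecules, save where something else is named.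

I begin with the frontier orbitals. Partner A has the HOMO of partner A at -6.1 eV at B3LYP-D3(BJ)/def2-SVP and the LUMO of partner A at -1.4 eV at B3LYP-D3(BJ)/def2-SVP. Partner B has the HOMO of partner B at -7.5 eV at B3LYP-D3(BJ)/def2-SVP and the LUMO of partner B at 0.3 eV at B3LYP-D3(BJ)/def2-SVP. I compare the two crossings. The gap from the HOMO of partner A to the LUMO of partner B at B3LYP-D3(BJ)/def2-SVP, 6.5 eV, is larger than the gap from the HOMO of partner B to the LUMO of partner A at B3LYP-D3(BJ)/def2-SVP, 6.1 eV.

What does the climb cost? I split it into bending and contact. The 16.7 kcal/mol of electronic energy to distort partner A, the 11.9 kcal/mol of electronic energy to distort partner B and the electronic interaction energy of -15.2 kcal/mol between them add up to the barrier of 13.4 kcal/mol in electronic energy above the separated molecules at B3LYP-D3(BJ)/def2-SVP in the gas phase. Now I commit to the climb itself: the calculation has a 16.8 kcal/mol barrier at ωB97M-V/def2-TZVP//B3LYP-D3(BJ)/def2-SVP in the gas phase, in electronic energy, above the separated molecules. The blind forecast of 15.0 kcal/mol for the barrier in electronic energy above the separated molecules at ωB97M-V/def2-TZVP//B3LYP-D3(BJ)/def2-SVP in the gas phase lies 1.8 kcal/mol under the calculated value and counts as a hit.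

The whole step comes out at a -57.1 kcal/mol reaction energy at ωB97M-V/def2-TZVP//B3LYP-D3(BJ)/def2-SVP in the gas phase, in electronic energy, between the separate, relaxed molecules of the two sides. I note the shape of the path too. The path runs in one stage.

Now I go to the saddle point. I take the carbon-carbon contact and find a C2-C4 distance of 2.24 Å at the transition state. The forecast of 2.25 Å for C2-C4 is 0.01 Å longer than the calculated value and counts as a hit. The nitrogen-carbon contact comes to an N3-C6 distance of 2.35 Å. The forecast of 2.45 Å for N3-C6 is 0.10 Å longer than the calculated value and counts as a hit. For scale I take a C2-C4 distance of 1.49 Å at the product end of the path and an N3-C6 distance of 1.44 Å.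

How much bonding exists at the saddle point? Bond orders are Wiberg bond orders in the IAO basis and charges are IAO charges, at B3LYP-D3(BJ)/def2-SVP. The two new bonds stand at C2-C4 with a bond order of 0.31 at the transition state and N3-C6 with a bond order of 0.24. Elsewhere in the ring I find C2-N1 with a bond order of 1.32, C4-C6 with a bond order of 2.50 and N1-N3 with a bond order of 2.30.

I check the charge as well. At this geometry partner A has given up 0.11 e of charge at the transition state, and partner B has taken up 0.11 e of charge at the transition state.

How far has the bonding run? C2-C4 has covered 30% of the way to its product bond order at the transition state, and N3-C6 has covered 22% of the way to its product bond order. The two forming bonds have made 26% of their change in bond order on average. The blind forecast that the transition state would be early holds: the transition state is early.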